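We begin at the rings. In `COc1cc(cc2[CH2:6][N:2]([C:5]([CH:1](CC)CC)=[O:3])[CH2:4]COc21)-c1ccccc1OC`, compound P, a benzene ring is fused to a ring that holds N2, C4, C6 and an ether oxygen. That benzene ring carries a methoxy group and, through a single bond, another benzene ring with its own methoxy group. In `n12c(nc(-c3ccc(C(Nc4sccn4)=O)cc3F)c2c(N)ncc1)[C@H]1[CH2:10][N:12]([CH2:8]CC1)[C:11](=[O:9])[C:7]1(C)COC1`, compound Q, N12 sits in a piperidine ring, and the ring carbon bonded to C10 carries a fused pair of aromatic rings. That pair bears an amino group and leads on to a fluorinated benzene ring, then through a secondary amide to a thiazole. At the other end of the molecule, C7 belongs to an oxetane ring.

The step, each time, is a rotation about the carbon-nitrogen bond in a tertiary amide.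

At the moving part, the drawings share a pattern: a carbonyl carbon, C5 or C11, is bonded to its oxygen, to a ring nitrogen and to a branched carbon. Each nitrogen also has two ring methylene groups as neighbours. The differences start one bond out. C1 carries a hydrogen and two ethyl groups, whereas C7 carries a methyl group and the two methylene arms of the oxetane. In compound P, C6 is bonded to the fused benzene ring, and C4 to a methylene group leading to the ether oxygen. In compound Q, C8 is bonded to a ring methylene group, and C10 to the ring carbon bearing the fused aromatic pair.

The source of both energies and geometries is a neural network potential named OrbMol v2.

We take compound P first and follow the atoms around the axis. The side of O3 of compound P is held by C4 in the first minimum and by C6 in the second minimum. C5-N2 of compound P moves from 1.37 Å through 1.44 Å at the saddle to 1.37 Å. C1-C5 of compound P turns as well on the way.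

Gas-phase electronic energy is meant, measured from the starting minimum.

On the board we write a climb of 19.2 kcal/mol to the saddle point for compound P.

A single starting conformer stands behind each barrier.

Counted from the start, the final form of compound P is 4.9 kcal/mol higher.

Now we move to the oxetane amide and trace the same atoms. In the first minimum C8 of compound Q stands on the side of O9, and in the second minimum C10 does. In the first minimum C11-N12 of compound Q is 1.36 Å, at the transition state 1.44 Å, in the second minimum 1.37 Å. C7-C11 of compound Q turns as well on the way. Beside the first entry we write a barrier of 14.1 kcal/mol for compound Q. The end of compound Q lies 4.5 kcal/mol above the start.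

OrbMol v2 approximates ωB97M-V/def2-TZVPD.

Both columns on our board come from that same source.

Each molecule has one computed transition state here, and others may exist.

We now set the entries side by side.

Compound P has the higher barrier, 5.1 kcal/mol above that of compound Q.

Looking back at the drawings, we find the ethyl groups and benzene rings on one, and the oxetane, piperidine and thiazole on the other.

The molecules differ in more than the groups beside the axis.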